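Let us begin with what the forecaster could see: the structures, the bonds that change, the level, the medium and the question. It could see no calculated energy and no calculated length. We put the reaction on the board as drawn: `C[C:8](C)=[CH2:4].[H]/N=C(\N)[CH:3]=O>>[H]/N=C(\N)[C:3](=O)[CH2:4][CH:8](C)C`. Here partner A is `[H]/N=C(\N)[CH:3]=O`, which bears H3 and C3, and partner B is `[CH2:4]=[C:8](C)C`, which bears C4 and C8.

C3 is the carbonyl carbon of partner A, and H3 is bonded to it. C3 also carries a carbon bearing two nitrogens. In partner B, C4 is the methylene end of the double bond and C8 is the inner carbon with its two methyl groups. Reading the two sides, C3-H3 breaks, C4-C3 forms, C8-H3 forms and C8-C4 drops to a single bond. The four atoms C3, H3, C8 and C4 make up the ring of the transition state.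

Now the forecast. The forecaster reasoned that thermal processes would disfavor a four-membered cyclic arrangement of this electronic type. It argued that H3 would move as the hydridic partner, and that the two methyl groups would stabilize positive character on C8. It reasoned that the nucleophilic C4 would attack the electrophilic C3. On balance it expected a barrier above that of typical ene reactions and below that of a bare four-center addition to an unsubstituted alkene.

The forecaster expected C3-H3 to be stretched yet intact at the transition state, since it reasoned that hydrogen transfer in such an arrangement would run ahead of the heavy-atom bond. It expected C4-C3 to be still long at that point, since the two carbons would have to approach across the four-membered ring. The forecaster reasoned that the exothermic overall change would pull the geometry toward the reactants. It thought that the four-center arrangement would force progress in the hydrogen shift, and it concluded that the transition state would be central.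

Now we turn to the calculation, starting with the height of the climb. For the energies, barriers are counted from the separated molecules; unless something else is named they are given in electronic energy, in the gas phase, at ωB97M-V/def2-TZVP//B3LYP-D3(BJ)/def2-SVP. Keeping the structures of the saddle point and of the minima on both sides as B3LYP-D3(BJ)/def2-SVP gave them, the barrier in electronic energy above the separated molecules in the gas phase is 36.7 kcal/mol at B3LYP-D3(BJ)/def2-SVP, 39.8 kcal/mol at M06-2X/def2-TZVP and 39.4 kcal/mol at ωB97M-V/def2-TZVP. The blind forecast of 40.0 kcal/mol for the barrier in electronic energy above the separated molecules at ωB97M-V/def2-TZVP//B3LYP-D3(BJ)/def2-SVP in the gas phase came out 0.6 kcal/mol too high, which counts as a hit.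

Next we glance at the frontier orbitals. Partner B offers the HOMO of partner B at -6.7 eV at B3LYP-D3(BJ)/def2-SVP, and partner A offers the LUMO of partner A at -1.8 eV at B3LYP-D3(BJ)/def2-SVP. The opposite pairing has the HOMO of partner A at -7.0 eV at B3LYP-D3(BJ)/def2-SVP and the LUMO of partner B at 0.5 eV at B3LYP-D3(BJ)/def2-SVP. The gap from the HOMO of partner A to the LUMO of partner B at B3LYP-D3(BJ)/def2-SVP, 7.5 eV, is larger than the gap from the HOMO of partner B to the LUMO of partner A at B3LYP-D3(BJ)/def2-SVP, 4.9 eV.

Now the structure itself. The saddle point carries a single imaginary frequency of 636i cm-1. We take the bond that breaks, and the optimised geometry has C3-H3 at 1.11 Å at the reactant end of the path and C3-H3 at 1.20 Å at the transition state. The forecast of 1.38 Å for C3-H3 came out 0.18 Å too long.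

The new bond between the two carbons comes with C4-C3 at 1.50 Å at the product end of the path and C4-C3 at 1.64 Å at the transition state. The forecast of 2.15 Å for C4-C3 came out 0.51 Å too long.

The remaining bond, the one from H3 to C8, has C8-H3 at 1.81 Å and C8-H3 at 1.10 Å at the product end of the path.

We still need a yardstick: by bond order is meant the Wiberg bond order in the IAO basis, by charge the IAO charge, at B3LYP-D3(BJ)/def2-SVP. Let us write the charges down in pairs. The carbonyl carbon has C3 with a charge of 0.25 e at the reactant end of the path, and beside it stands C3 with a charge of 0.20 e at the transition state. The inner alkene carbon has C8 with a charge of 0.05 e at the reactant end of the path, and beside it stands C8 with a charge of 0.21 e at the transition state.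

On the bonds themselves, the board now fills with C4-C3 with a bond order of 0.76 and C3-H3 with a bond order of 0.70. The other two entries are C8-H3 with a bond order of 0.14 and C8-C4 with a bond order of 1.13. C4-C3 stands at 76% of its change in bond order, and C3-H3 stands at 22% of its change in bond order. C8-H3 stands at 16% of its change in bond order. On average the three forming and breaking bonds stand at 38% of their change in bond order. Along the path the bonds change in one stage, and along the path C4-C3 changes before C3-H3. The forecaster's guess that hydrogen transfer would run ahead of the heavy-atom bond does not hold. On the look of the saddle point, the blind forecast that the transition state would be central does not hold: the saddle point is early.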